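Student: If a paper quotes a barrier for this rearrangement, how does the number depend on the level that stands behind it?

Tutor: Begin with the bonds. Between `C[C@:1](C(F)(F)F)([CH2:9][CH:2]=[CH2:6])[CH:8]=[CH2:3]` and `C/[C:1](C(F)(F)F)=[CH:8]/[CH2:3][CH2:6][CH:2]=[CH2:9]` the bond C6-C3 forms and the bond C9-C1 breaks. Around them the double bonds change places. C2-C9 rises to a double bond and C1-C8 rises to a double bond, while C6-C2 drops to a single bond and C8-C3 drops to a single bond. C1 is the carbon that carries the methyl group and the trifluoromethyl group. In the reactant it holds four carbon substituents; in the product it is one end of a double bond. The atoms C1, C8, C3, C6, C2 and C9 are the ones that take part, and at the saddle point the reacting atoms form a ring of six atoms, in the boat shape.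

The saddle point and the minima on both sides were optimised once, at B3LYP-D3(BJ)/def2-SVP. Every other level you will meet below is a single point on those structures. What does each of these levels give for the barrier? And what for the reaction energy of a step that trades one carbon-carbon single bond for another?

Before any energy, the convention: the level is B3LYP-D3(BJ)/def2-SVP in the gas phase and the energies are given in electronic energy, unless something else is named; a barrier is counted from the reactant at its lowest located minimum.

Now the barriers, taken one level after another: with the saddle point and the minima on both sides kept as optimised at B3LYP-D3(BJ)/def2-SVP, the barrier in electronic energy above the reactant at its lowest located minimum in the gas phase comes to 39.4 kcal/mol at B3LYP-D3(BJ)/def2-SVP, 39.1 kcal/mol at B3LYP-D3(BJ)/def2-TZVP, 42.5 kcal/mol at PBE0-D3(BJ)/def2-TZVP, 48.4 kcal/mol at ωB97M-V/def2-TZVP and 48.2 kcal/mol at ωB97X-D/def2-TZVP.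

The reaction energies come next, in that same order of levels. At the geometry's own level the step has a reaction energy in electronic energy between the separate, relaxed molecules of the two sides at B3LYP-D3(BJ)/def2-SVP in the gas phase that comes to -0.1 kcal/mol. The next level yields a reaction energy in electronic energy between the separate, relaxed molecules of the two sides at B3LYP-D3(BJ)/def2-TZVP//B3LYP-D3(BJ)/def2-SVP in the gas phase that comes to -0.5 kcal/mol. Then comes a reaction energy in electronic energy between the separate, relaxed molecules of the two sides at PBE0-D3(BJ)/def2-TZVP//B3LYP-D3(BJ)/def2-SVP in the gas phase that comes to -0.4 kcal/mol. After that stands a reaction energy in electronic energy between the separate, relaxed molecules of the two sides at ωB97M-V/def2-TZVP//B3LYP-D3(BJ)/def2-SVP in the gas phase that comes to 1.5 kcal/mol. The list closes with a reaction energy in electronic energy between the separate, relaxed molecules of the two sides at ωB97X-D/def2-TZVP//B3LYP-D3(BJ)/def2-SVP in the gas phase that comes to 0.2 kcal/mol.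

Student: And how does each barrier stand against the one at the geometry's own level?

Tutor: That is the way to read such a set, and we keep the order. Set against B3LYP-D3(BJ)/def2-SVP, B3LYP-D3(BJ)/def2-TZVP//B3LYP-D3(BJ)/def2-SVP moves the barrier, counted from the reactant at its lowest located minimum, by 0.3 kcal/mol, which counts as about the same, both in electronic energy in the gas phase. Set against B3LYP-D3(BJ)/def2-SVP, PBE0-D3(BJ)/def2-TZVP//B3LYP-D3(BJ)/def2-SVP raises the barrier, counted from the reactant at its lowest located minimum, by 3.0 kcal/mol, both in electronic energy in the gas phase. Set against B3LYP-D3(BJ)/def2-SVP, ωB97M-V/def2-TZVP//B3LYP-D3(BJ)/def2-SVP raises the barrier, counted from the reactant at its lowest located minimum, by 9.0 kcal/mol, both in electronic energy in the gas phase. Set against B3LYP-D3(BJ)/def2-SVP, ωB97X-D/def2-TZVP//B3LYP-D3(BJ)/def2-SVP raises the barrier, counted from the reactant at its lowest located minimum, by 8.7 kcal/mol, both in electronic energy in the gas phase.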